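I begin with what the forecaster could see. It had the structures, the bonds that change, the level and the medium. It had no number of the calculation. I take the same drawing: `N#C[C@@H:3]1[C:5](=O)[CH:9]=[C:1]1c1ccccc1>>N#C/[CH:3]=[C:1](/c1ccccc1)[CH:9]=[C:5]=O`. As drawn, from left to right, this step is an electrocyclic ring opening of a cyclobutenone to a vinylketene.

I read the left side. The reactant holds a four-membered ring. I walk around it: C3, C5, C9, C1, and back to C3. C5 carries the carbonyl oxygen. C3 carries the cyano group and one hydrogen. C1 carries the phenyl group. C9 carries one hydrogen. C1 and C9 share the ring double bond.

Now the right side. The ring is gone. C5-C3 breaks. C9-C1 drops to a single bond. C1-C3 rises to a double bond. C5-C9 rises to a double bond. The cyano group stays on C3. The phenyl group stays on C1. I count the drawn changes: one bond breaks, none forms. I commit to that reading.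

Now I follow the forecaster. The forecaster reasoned that density from the breaking bond could leak into the cyano group. It argued that this should ease the opening. The forecaster expected the phenyl group on C1 to ease the transition state through its conjugation. The carbonyl oxygen on C5 should help too by taking up density from the breaking bond. The forecaster concluded that the combined push of the cyano and phenyl groups should lower the barrier. It pictured C5-C3 stretched beyond a normal single bond at the transition state. It expected that transition state near the middle of the path.

I turn to the calculation and take the breaking bond. The optimised structures have C5-C3 at 1.60 Å at the reactant end of the path and C5-C3 at 2.16 Å at the transition state. The forecast of 2.12 Å for C5-C3 was 0.04 Å too short, which counts as a hit.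

What kind of point is this? The saddle point has a single imaginary frequency of 479i cm-1. The path has a single stage.

Now I need a height. Unless something else is named, an energy here is a free energy (harmonic, 1 atm) at ωB97X-D/def2-SVP on geometries from B3LYP-D3(BJ)/def2-SVP in the gas phase, and a barrier is counted from the minimum at the reactant end of the path. With the saddle point and the minima on both sides kept as optimised at B3LYP-D3(BJ)/def2-SVP, the barrier in free energy (harmonic, 1 atm) above the minimum at the reactant end of the path in the gas phase comes to 19.8 kcal/mol at B3LYP-D3(BJ)/def2-SVP, 22.2 kcal/mol at M06-2X/6-311+G(d,p), 21.0 kcal/mol at PBE0-D3(BJ)/def2-TZVP, 23.4 kcal/mol at ωB97X-D/def2-TZVP and 25.3 kcal/mol at ωB97X-D/def2-SVP. The blind forecast of 25.0 kcal/mol for the barrier in free energy (harmonic, 1 atm) above the minimum at the reactant end of the path at ωB97X-D/def2-SVP//B3LYP-D3(BJ)/def2-SVP in the gas phase was 0.3 kcal/mol too low, which counts as a hit.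

How do the two ends of the path compare? The calculation also yields a reaction energy in free energy (harmonic, 1 atm) between the minima at the two ends of the path at ωB97X-D/def2-SVP//B3LYP-D3(BJ)/def2-SVP in the gas phase that comes to -2.0 kcal/mol.

Does the medium move the barrier? Going from the gas phase to the SMD (solvation model based on density) continuum model of acetonitrile at B3LYP-D3(BJ)/def2-SVP, in electronic energy, moves the barrier, counted from the minimum at the reactant end of the path, by 0.2 kcal/mol, which counts as about the same. Going from the gas phase to the SMD (solvation model based on density) continuum model of toluene at B3LYP-D3(BJ)/def2-SVP, in electronic energy, moves the barrier, counted from the minimum at the reactant end of the path, by 0.3 kcal/mol, which counts as about the same.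

I turn to the electrons. By bond order is meant the Wiberg bond order in the IAO basis, by charge the IAO charge, at B3LYP-D3(BJ)/def2-SVP. The carbonyl carbon shows a charge of 0.38 e on C5 at the reactant end of the path and a charge of 0.44 e on C5 at the transition state. The carbon with the cyano group shows a charge of -0.21 e on C3 at the reactant end of the path and a charge of -0.30 e on C3 at the transition state.

Now the bonds at the saddle point. I take the breaking bond and then the chain. The calculation has a C5-C3 bond order of 0.36. Along the chain stand a C5-C9 bond order of 1.31, a C1-C3 bond order of 1.18 and a C9-C1 bond order of 1.41. C5-C3 stands at 61% of its change in bond order. As for the place of the transition state on the path, the blind forecast that the transition state would be central does not hold: the transition state is late.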